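What changes, bond by bond, in the step `NCC(N)[O:5][CH3:1]>>[H]/[C-:1]=[O+:5]/C(N)CN.[H][H]`? The reactant `[CH3:1][O:5]C(N)CN` is an open-chain ether. O5 joins two carbons. One is C1, the carbon of a methyl group, which carries H1a, H1b and one hydrogen that has no label. The other carbon on O5 bears an amino group, an aminomethyl group and one hydrogen, and it is the neighbour of the reacting atoms on the oxygen side. Its class: steps of two public data sets, computed anew, in which bonds between the same elements form, break and change their order in the same pattern. Four named atoms take part: C1, O5, H1a and H1b. C1 and O5 are joined by a single bond in the reactant, and H1a and H1b both sit on C1. In this step C1-H1b breaks and C1-H1a breaks, which takes two hydrogens from one carbon. H1b-H1a forms, and these two atoms leave as the hydrogen molecule `[H][H]`. C1-O5 rises to a double bond. The amino groups stand apart from these changes as drawn: both nitrogens keep their hydrogens, the aminomethyl chain stays whole, and the bond from O5 to the substituted carbon stays a single bond. The other product, `[H]/[C-:1]=[O+:5]/C(N)CN`, is new in its carbon-oxygen double bond: C1 now bears one hydrogen and a formal negative charge, and O5 bears a formal positive charge, where the reactant has no formal charges. At the saddle point C1, H1a and H1b form a ring of three atoms, and C1-O5 lies outside that ring. Gas phase, electronic energies, barriers from the minimum at the reactant end of the path; the geometries come from B3LYP-D3(BJ)/def2-SVP. From B3LYP/def2-SVP to B3LYP-D3(BJ)/def2-SVP this step's barrier goes from 86.3 kcal/mol to 86.0 kcal/mol: by -0.3 kcal/mol. In its class, 75 steps computed alike, the same change comes to -0.7 kcal/mol in the median and to between -0.9 kcal/mol and -0.5 kcal/mol in eight of ten: this step lies over the upper end of that span. In eight of ten or more of these steps the class's median, added to the barrier at B3LYP/def2-SVP, gave the barrier at B3LYP-D3(BJ)/def2-SVP to within 0.2 kcal/mol: on a next step of the class computed alike allow for that much. On this step itself 86.3 kcal/mol with the median added gives 85.6 kcal/mol, 0.4 kcal/mol from the 86.0 kcal/mol at B3LYP-D3(BJ)/def2-SVP: outside that allowance; with nothing added the two barriers lie 0.3 kcal/mol apart; this step is itself among the 75 steps counted.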